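`COC[C:1]1=[C:6](C)[O:2][C:9](=[O:10])[C:8]1=[O:5]`

What sits on the reacting atoms? C1 carries a methoxymethyl group and C6 a methyl group, and these two atoms share the ring double bond. O2 links C6 to C9, which bears O10 as a carbonyl group. C8 bears O5 as a second carbonyl group and closes the ring to C1. The ring has five atoms. The step as drawn is `COC[C:1]1=[C:6](C)[O:2][C:9](=[O:10])[C:8]1=[O:5]>>COC[C:1]([C:6](C)=[O:2])=[C:8]=[O:5].[C-:9]#[O+:10]`.

The step drawn here, read from left to right, is a loss of carbon monoxide from a furan-2,3-dione to an alpha-oxoketene.

Which bonds must change? O2-C9 and C9-C8 break, so C9 leaves with O10 as carbon monoxide. O2-C6 rises to a double bond, C8-C1 rises to a double bond and C1-C6 drops to a single bond.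

What should that cost? The forecaster reasoned that the barrier would come from substantial stretching of C9-C8, with O2-C9 following. The forecaster argued that the bond inventory would be nearly balanced. It reasoned that the new pi bonds and the triple bond of carbon monoxide would only partly repay the two lost sigma bonds. It expected a mildly uphill reaction in electronic energy.

Any number needs its terms fixed, and here barriers are counted from the reactant at its lowest located minimum; unless something else is named they are given in electronic energy, in the gas phase, at ωB97M-V/def2-TZVP//B3LYP-D3(BJ)/def2-SVP.

How high is the saddle point? In the calculation, the step faces a barrier of 28.9 kcal/mol in electronic energy above the reactant at its lowest located minimum at ωB97M-V/def2-TZVP//B3LYP-D3(BJ)/def2-SVP in the gas phase. Concerning that height, the blind forecast of 33.0 kcal/mol for the barrier in electronic energy above the reactant at its lowest located minimum at ωB97M-V/def2-TZVP//B3LYP-D3(BJ)/def2-SVP in the gas phase was 4.1 kcal/mol too high.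

What does vibration at its zero point do to this figure? The step then stands at a barrier of 26.2 kcal/mol in electronic energy with zero-point energy above the reactant at its lowest located minimum at ωB97M-V/def2-TZVP//B3LYP-D3(BJ)/def2-SVP in the gas phase.

The enthalpy of activation is the difference in enthalpy between the saddle point and the reactant, which adds thermal energy to the zero-point term. Its value is a barrier of 26.8 kcal/mol in enthalpy above the reactant at its lowest located minimum at ωB97M-V/def2-TZVP//B3LYP-D3(BJ)/def2-SVP in the gas phase.

And once entropy enters the energy? The step then shows a barrier of 25.5 kcal/mol in free energy (harmonic, 1 atm) above the reactant at its lowest located minimum at ωB97M-V/def2-TZVP//B3LYP-D3(BJ)/def2-SVP in the gas phase.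

What of the low modes? Their treatment after Grimme gives a barrier of 25.6 kcal/mol in free energy (low modes after Grimme, 1 atm) above the reactant at its lowest located minimum at ωB97M-V/def2-TZVP//B3LYP-D3(BJ)/def2-SVP in the gas phase.

Does the standard state matter? The harmonic treatment gives a barrier of 25.5 kcal/mol in free energy (harmonic, 1 M) above the reactant at its lowest located minimum at ωB97M-V/def2-TZVP//B3LYP-D3(BJ)/def2-SVP in the gas phase. The Grimme treatment gives a barrier of 25.6 kcal/mol in free energy (low modes after Grimme, 1 M) above the reactant at its lowest located minimum at ωB97M-V/def2-TZVP//B3LYP-D3(BJ)/def2-SVP in the gas phase.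

Where does the step lead? The path has a 13.1 kcal/mol reaction energy in electronic energy between the minima at the two ends of the path at ωB97M-V/def2-TZVP//B3LYP-D3(BJ)/def2-SVP in the gas phase. It also shows a 19.6 kcal/mol reaction energy in electronic energy between the minima at the two ends of the path at B3LYP-D3(BJ)/def2-SVP in the gas phase. The two sides show a 15.1 kcal/mol reaction energy in electronic energy between the separate, relaxed molecules of the two sides at ωB97M-V/def2-TZVP//B3LYP-D3(BJ)/def2-SVP in the gas phase. The blind forecast of 6.0 kcal/mol for the reaction energy in electronic energy between the separate, relaxed molecules of the two sides at ωB97M-V/def2-TZVP//B3LYP-D3(BJ)/def2-SVP in the gas phase was 9.1 kcal/mol too low.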